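For your catalytic cycle, here is the step: `[Pd:4]([Cl:6])(<-[P:3](C1CCCCC1)(C1CCCCC1)C1CCCCC1)[C@@H:1]([CH2:5]c1cc(cc(Br)c1NNC(=O)c1ccc(OCC)cc1)Br)C(=O)OC>>[PdH:4]<-1([Cl:6])(<-[P:3](C2CCCCC2)(C2CCCCC2)C2CCCCC2)<-[CH:1](=[CH:5]1c1cc(cc(Br)c1NNC(c1ccc(OCC)cc1)=O)Br)C(OC)=O` Start at the ethoxy group on the far benzene ring, pass its carbonyl and the linked nitrogens to the next benzene ring, which carries bromine atoms, and reach C5, then C1 with its methyl ester, and then Pd4. As drawn, the step is a beta-hydride elimination at palladium. The ligands on Pd4 at the start include tricyclohexylphosphine and chloride. The origin of the coordinates and energies is the neural network potential OrbMol v2. The drawing leaves it out, but at the start H5 and C5 are already held by Pd4, an agostic contact. By the drawing, Pd4-H5 forms, and C5-H5 breaks; C5 joins Pd4 as part of the bound alkene. On Pd4, C1 lies opposite P3 at the start and the former H5 opposite Cl6 at the end, and no rearranged form was calculated.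

The forecaster was given the kind of step, the drawing and a short note on the start, and no number. It reasoned that C5-H5 already leaned into the empty site of a three-coordinate palladium alkyl, so most of the cost of reaching the metal had been paid and the step came down to a short slide of H5 onto Pd4, over a small barrier. It judged that the large phosphine held the metal low-coordinate, that chloride made a comfortable partner across the metal for the incoming hydride, and that turning C1 into part of a side-on alkene eased the tension of an alkyl facing a phosphine. It took the ester on C1 to make the alkene electron-poor and able to accept electron density from the electron-rich metal, while the substituted aryl group on C5 crowded the alkene's hold on the metal, partly offset by conjugation with the new double bond. It weighed the broken carbon-hydrogen and palladium-carbon bonds against the new hydride and alkene bonds and settled on a slightly uphill step. It pictured a late saddle, with Pd4-H5 almost a formed hydride and C5-H5 well stretched.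

Take the moving hydrogen first. C5-H5 moves from 1.23 Å in the starting form to 1.67 Å at the top of the barrier. The forecast of 1.48 Å for C5-H5 at the saddle point turned out 0.19 Å too short. Pd4-H5 runs from 1.54 Å at the top of the barrier to 1.52 Å in the final form. For Pd4-H5 in the transition state the guess came to 1.61 Å, 0.07 Å too long. Now the carbon frame. Pd4-C5 is 2.26 Å in the starting form and 2.24 Å at the top of the barrier, and Pd4-C1 comes to 2.14 Å at the top of the barrier, against 2.05 Å in the starting form and 2.24 Å in the final form. C1-C5 stands at 1.41 Å at the top of the barrier, against 1.48 Å in the starting form and 1.37 Å in the final form. The other ligands move as well. Pd4-Cl6 moves from 2.33 Å through 2.38 Å at the top of the barrier to 2.42 Å, and Pd4-P3 goes from 2.35 Å in the starting form to 2.30 Å at the top of the barrier and to 2.27 Å in the final form. The angle P3-Pd4-H5 is 89° at the top of the barrier and 82° in the final form.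

OrbMol v2 approximates ωB97M-V/def2-TZVPD, and a small network taught at that level on similar steps corrected its electronic energies. The bound alkene ends with its two groups on one side of the double bond. Barriers count from the first minimum, as gas-phase electronic energy. The path crosses a saddle point 3.3 kcal/mol above the start. One starting conformer underlies the barrier. Counted from the start, the final form is 1.8 kcal/mol higher. Against the forecast, the guess of 6.0 kcal/mol for the barrier was 2.7 kcal/mol too high. For the end minus the start the forecast was 3.0 kcal/mol, 1.2 kcal/mol too high. Keep these cautions beside the numbers. In one direction, forward or back, the barrier is near the error of the method. Zero-point energy is left out of the electronic energies, and a hydrogen moves in this step.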